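Exam question: for the reaction `COC(=O)C[N+:2](=[CH2:6])[O-:3].C/[CH:5]=[CH:8]/CO>>COC(=O)C[N:2]1[CH2:6][C@H:8](CO)[C@@H:5](C)[O:3]1`, trace the path from the two reactants to the ring, and state how high the barrier stands and where the transition state lies.

Answer. The molecule on the left is `COC(=O)C[N+:2](=[CH2:6])[O-:3]`. Its N2 carries a formal positive charge and is drawn double to the methylene end C6 and single to O3, which carries a formal negative charge. The third substituent on N2 is a methylene group bound to the methyl ester group, so the ester group sits one carbon away from N2. The molecule on the right is `C/[CH:5]=[CH:8]/CO`, an alkene drawn trans. C5 carries a methyl group, C8 carries a hydroxymethyl group, and the drawn double bond joins C5 and C8. Neither alkene carbon carries a formal charge.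

Reading across the arrow, two bonds form, C6-C8 and O3-C5. C6 takes C8 and O3 takes C5, so the carbon with the methyl group ends up bound to oxygen and the carbon with the hydroxymethyl group ends up bound to the methylene end. C6-N2 drops to a single bond, and C8-C5 drops to a single bond. The formal charges on N2 and O3 are gone in the drawn product. The product is a saturated five-membered ring. Going round it, one meets N2, C6, C8, C5 and O3, with the methyl group on C5, the hydroxymethyl group on C8 and the side chain with the ester group on N2. C8 and C5 are stereocentres there, each drawn with a fixed configuration.

As drawn, from left to right, this step is a 1,3-dipolar cycloaddition of a nitrone to an alkene.

Now the path itself. Here the level is B3LYP-D3(BJ)/def2-SVP in the gas phase, energies are told in electronic energy and a barrier is measured from the complex of the two partners, save where something else is named. By bond order is meant the Wiberg bond order in the IAO basis. The bonds to watch along the way are C6-C8 and O3-C5. 3% into the stretch of the path in which the bonds change, the electronic energy at B3LYP-D3(BJ)/def2-SVP in the gas phase stands at 5.7 kcal/mol above the complex of the two partners; C6-C8 is 2.72 Å long (bond order 0.06), O3-C5 is 2.54 Å long (0.06).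

Where does the transition state lie? In the calculation, the transition state comes at 47% of the stretch of the path in which the bonds change.

How high is the barrier? The calculation gives the transition state a 14.8 kcal/mol barrier in electronic energy above the complex of the two partners at B3LYP-D3(BJ)/def2-SVP in the gas phase. Beside it stands a 17.8 kcal/mol barrier in electronic energy above the complex of the two partners at ωB97M-V/def2-TZVP//B3LYP-D3(BJ)/def2-SVP in the gas phase.

How far have the forming bonds come at the transition state? Early or late is judged here by the bond orders: on average the two forming bonds have come 38% of their way at the transition state (early under 40%, late over 60%), which makes it early; the place on the way, in per cent of the stretch, is a second measure. The path runs in one stage.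

The bonds to read again are C6-C8 and O3-C5. 51% into the stretch of the path in which the bonds change, the electronic energy at B3LYP-D3(BJ)/def2-SVP in the gas phase stands at 14.6 kcal/mol above the complex of the two partners; C6-C8 is 2.10 Å long (bond order 0.46), O3-C5 is 2.11 Å long (0.37). The point at 51% of that stretch is not the path's end: its energy stands 38.4 kcal/mol above the minimum at the product end of the path. For the whole path the calculation finds a reaction energy that comes to -23.8 kcal/mol in electronic energy between the minima at the two ends of the path at B3LYP-D3(BJ)/def2-SVP in the gas phase.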